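What does the top of the climb look like when a boron-hydrogen bond crosses a triple bond?

The step as drawn is `CCOC(C)(C)[C:6]#[CH:8].C1CO[BH:2]O1>>CCOC(C)(C)[C:6](=[CH2:8])[B:2]1OCCO1`. As drawn, from left to right, this step is a hydroboration of an alkyne by a free monomeric borane, boron and hydrogen adding to one side over four centres. Partner A is `[CH:8]#[C:6]C(C)(C)OCC`, which bears C6 and C8, and partner B is `[BH:2]1OCCO1`, which bears B2 and H2.

Start with the drawing. C8 is the end carbon of the alkyne and carries one hydrogen. C6 is the inner alkyne carbon, joined to a carbon that bears two methyl groups and an ethoxy group. B2 sits in a five-membered ring with two oxygens and a two-carbon bridge, and it carries H2. Boron has to end up on C6 and hydrogen on C8. So C6-B2 forms, C8-H2 forms and B2-H2 breaks, while the triple bond C6-C8 becomes a double bond in the product.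

How long are the three bonds at the saddle point? The optimised structure has 1.78 Å for C6-B2 and 1.72 Å for C8-H2 and 1.27 Å for B2-H2 at the transition state. The bond that breaks sets out from B2-H2 at 1.20 Å at the reactant end of the path. The two new bonds finish with C6-B2 at 1.56 Å at the product end of the path and C8-H2 at 1.09 Å.

Which of the new bonds has come further? Here bond orders are Wiberg bond orders in the IAO basis and charges are IAO charges, at B3LYP-D3(BJ)/def2-SVP. At the transition state, C6-B2 is further along than C8-H2: the bond order of C8-H2 at the transition state, 0.16, is smaller than that of C6-B2, 0.52. In terms of progress, C6-B2 has made 52% of its change in bond order at the transition state, and C8-H2 has made 17% of its change in bond order. For the bond that breaks, B2-H2 has made 30% of its change in bond order. Where does that put the saddle point between the two ends? The three forming and breaking bonds have made 33% of their change in bond order on average, and this is an early transition state. The path has a single stage.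

Which partner gives electrons? Looking at the orbitals, the gap from the HOMO of partner A to the LUMO of partner B at B3LYP-D3(BJ)/def2-SVP, 8.0 eV, is smaller than the gap from the HOMO of partner B to the LUMO of partner A at B3LYP-D3(BJ)/def2-SVP, 8.6 eV. The calculation has the charge moving in that sense: partner A has given up 0.23 e of charge at the transition state. At the end carbon, the starting alkyne has C8 with a charge of -0.23 e at the reactant end of the path, and the saddle point has C8 with a charge of -0.07 e at the transition state.

How high is the climb, then? For the energies, the setting, unless another is named: electronic energy, ωB97M-V/def2-TZVP//B3LYP-D3(BJ)/def2-SVP, the gas phase, with a barrier measured from the separated molecules. The calculation arrives at a barrier of 31.9 kcal/mol in electronic energy above the separated molecules at ωB97M-V/def2-TZVP//B3LYP-D3(BJ)/def2-SVP in the gas phase.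

And where does the step end? The vinyl boron product lies at a reaction energy of -49.1 kcal/mol in electronic energy between the separate, relaxed molecules of the two sides at ωB97M-V/def2-TZVP//B3LYP-D3(BJ)/def2-SVP in the gas phase.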